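Groups at the reacting atoms, straight from the drawing: in `C[C@@:8](N)([O:7]N)[CH2:6][CH2:3]N`, C8 carries a methyl group, an amino group and an aminooxy group bound through O7, and its fourth neighbour is the methylene carbon C6. C6 has a second methylene carbon, C3, as its other neighbour, and C3 bears a terminal amino group. The molecule is an open chain. The other end of the step is `C[C@:8](N)([CH2:3]N)[CH2:6][O:7]N`. In this step a carbon-carbon bond forms, a carbon-oxygen bond forms, a carbon-carbon bond breaks and a carbon-oxygen bond breaks; the steps of its class, steps that start from one molecule, taken from two public data sets and computed anew, all share this pattern of bonds between the same elements. In the steps of one class the same bonds change and the same ones share an atom; the members have at most 10 non-hydrogen atoms.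

Now the bonds, by label. C8-O7 breaks and C6-C3 breaks; C8-C3 forms and C6-O7 forms. The oxygen O7 and the carbon C3 swap partners between C8 and C6 in the same step. The reacting atoms C8, C3, C6 and O7 make up a ring of four atoms at the saddle point. New in the product: C8 now bears an aminomethyl group through C3, and C6 now bears the aminooxy group through O7.

Gas phase, electronic energies, barriers from the minimum at the reactant end of the path; the geometries come from B3LYP-D3(BJ)/def2-SVP. Between B3LYP/def2-SVP and B3LYP-D3(BJ)/def2-SVP this step's barrier moves by -0.5 kcal/mol: from 87.7 kcal/mol to 87.2 kcal/mol. Over 95 steps of the class, computed alike, that change has a median of -0.6 kcal/mol; its middle eight tenths run from -1.2 kcal/mol to 0.0 kcal/mol: this step lies inside that span. Take the barrier at B3LYP/def2-SVP of a next step computed alike and add the median of its class; the barrier at B3LYP-D3(BJ)/def2-SVP should lie within 0.6 kcal/mol of that: the sum lay that near in eight of ten or more of the steps counted. On this step itself the barrier at B3LYP/def2-SVP lies 0.5 kcal/mol from the one at B3LYP-D3(BJ)/def2-SVP; the median added brings it to 87.1 kcal/mol, 0.1 kcal/mol away: within the allowance. This step is itself among the 95 steps counted.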